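`C[C@:7]1([OH:3])O[O:2][C@@H:1]1C`

The ring in which the bonds change is the ring of four reacting atoms at the saddle point, C1, O2, C7 and O3, in the reaction `C[C@:7]1([OH:3])O[O:2][C@@H:1]1C>>C[C:7]1([C@H:1](C)[OH:3])O[O:2]1`. What changes in this step is this: two carbon-oxygen bonds form and two carbon-oxygen bonds break; the class of this step holds steps that start from one molecule, taken from two public data sets and computed anew, that share one pattern of such changes with it. Membership goes by the changing bonds and by which of them share an atom, not by what else the molecule bears; the largest member has 9 non-hydrogen atoms. The reactant is a dioxetane, a four-membered ring of C1, C7, O2 and one further oxygen, with O2 bonded to that oxygen. C7 bears a methyl group and the hydroxyl group with oxygen O3, and in the ring it is bonded to C1 and to the other ring oxygen. C1 bears a methyl group and a hydrogen, and in the ring it is bonded to C7 and O2. As drawn, both C1 and C7 are stereocentres. C7-O3 breaks and C1-O2 breaks; C1-O3 forms and C7-O2 forms. The product is a dioxirane: new in it is the three-membered ring of C7, O2 and the other oxygen, and C7 bears two ring oxygens, a methyl group and C1. C1 now stands outside any ring and bears the hydroxyl group, a methyl group and a hydrogen, and it is the one stereocentre of the product. B3LYP-D3(BJ)/def2-SVP, gas phase, for energies, geometries and harmonic frequencies alike; in this class one molecule passes through the saddle point, and both barriers count from the minimum at the reactant end of the path. The zero-point energy is the vibrational energy left at absolute zero; the saddle point's share less the starting point's is added to the electronic barrier. This step's barrier: 73.1 kcal/mol in electronic energy, 70.1 kcal/mol with zero-point energy; the correction is -3.0 kcal/mol. In the 127 steps counted for this class the median correction is -3.4 kcal/mol, four in five from -4.2 kcal/mol to -2.8 kcal/mol; this step's correction lies inside that range. To estimate a further step of this class, take 3.4 kcal/mol off its electronic barrier and expect to be within 0.8 kcal/mol, as for at least four in five counted steps. Applied here the rule yields 69.7 kcal/mol, the calculation 70.1 kcal/mol; that leaves 0.4 kcal/mol, which is inside the margin.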